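`COC(=O)c1ccc([C:6]#[N+:2][CH-:1][C:5](C)=[CH2:9])cc1>>COC(=O)c1ccc([C:6]2=[N:2][CH:1]=[C:5](C)[CH2:9]2)cc1`

`CCC[C:6]#[N+:2][CH-:1][C:5](C)=[CH2:9]>>CCC[C:6]1=[N:2][CH:1]=[C:5](C)[CH2:9]1`

One class holds both reactions shown: taken from left to right as drawn, either one is a 1,5-electrocyclisation of a C-vinyl nitrile ylide.

The two members differ at one position, the group on C6: a 4-(methoxycarbonyl)phenyl group in the 4-(methoxycarbonyl)phenyl member, a propyl group in the propyl member. On the left-hand side of each reaction stands an open chain running through C6, N2, C1, C5 and C9. C6 is joined to N2 by a triple bond, N2 carries a formal positive charge, C1 carries a formal negative charge, and C5 is joined to the methylene end C9 by a double bond. On the right-hand side of each reaction stands a neutral five-membered ring with one nitrogen atom in it. The new bond is C6-C9, which closes the ring. No link between two atoms is gone. C6-N2 is drawn as a double bond in place of the triple bond, C5-C9 drops to a single bond, and C1-C5 rises to a double bond. The formal charges on N2 and C1 are gone. The changed group is bonded directly to C6 on both sides, so it stands on an atom whose bonds change. In the 4-(methoxycarbonyl)phenyl member, a carbon of the benzene ring is the atom attached to C6, and the ester group stands further off, at the opposite position of that ring. In the propyl member, a methylene carbon is the atom attached to C6, and the other two chain carbons stand further off.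

What is compared throughout is the electronic reaction energy in the gas phase; two reaction energies within 1.0 kcal/mol of each other are too close to call; otherwise the more negative one is named as the lower; one definition serves both members: right-hand side less left-hand side, taken between the reactant and the product, each at its lowest located minimum; the four numbers rest on the structures optimised at B3LYP-D3(BJ)/def2-SVP.

Taken at B3LYP-D3(BJ)/def2-SVP, the reaction energy is -43.3 kcal/mol in the 4-(methoxycarbonyl)phenyl member's case and -40.4 kcal/mol in the propyl member's, so that the 4-(methoxycarbonyl)phenyl member lies 2.9 kcal/mol lower.

At B3LYP-D3(BJ)/def2-TZVP the reaction energy of the 4-(methoxycarbonyl)phenyl member is -41.4 kcal/mol and that of the propyl member -38.8 kcal/mol: a difference of 2.6 kcal/mol, and the 4-(methoxycarbonyl)phenyl member lies lower.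

The propyl member's reaction energy less the 4-(methoxycarbonyl)phenyl member's equals the energy of an exchange on paper, in which the propyl member's reaction runs forwards and the 4-(methoxycarbonyl)phenyl member's backwards.

From B3LYP-D3(BJ)/def2-SVP to B3LYP-D3(BJ)/def2-TZVP, +1.9 kcal/mol is the shift of the 4-(methoxycarbonyl)phenyl member's reaction energy and +1.6 kcal/mol that of the propyl member's: the difference goes from +2.9 kcal/mol to +2.6 kcal/mol, a change of 0.3 kcal/mol.

For this class the count runs over 112 pairs, which draw on 98 reactions: a pair's difference changes by a median of 0.3 kcal/mol, against 1.3 kcal/mol for a reaction energy alone, both as sizes; in eight pairs out of ten the change is 0.6 kcal/mol or less; ranking is possible at B3LYP-D3(BJ)/def2-SVP for 81 pairs: at B3LYP-D3(BJ)/def2-TZVP the ranking comes out the same in 79, opposite in none, too close to call in 2; that count includes this pair.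

On a further pair from this class, carry the difference at B3LYP-D3(BJ)/def2-SVP over unchanged; eight times out of ten the difference at B3LYP-D3(BJ)/def2-TZVP lies within 0.6 kcal/mol of that; the ranking is kept in 79 of 81 ranked pairs; single reaction energies are shifted at least twice as much, 1.3 kcal/mol against 0.3 kcal/mol in the median; the accuracy of either level is not what these counts test.

The rule, applied to this pair, misses by 0.3 kcal/mol, within the 0.6 kcal/mol allowed; and the 4-(methoxycarbonyl)phenyl member keeps the lower reaction energy from B3LYP-D3(BJ)/def2-SVP to B3LYP-D3(BJ)/def2-TZVP.

How often such an estimate holds was counted on some computed cases of the class; for further cases it may hold less often.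

With the geometries unchanged, a better level, ωB97M-V/def2-TZVP, gives reaction energies of -51.0 kcal/mol for the 4-(methoxycarbonyl)phenyl member and -48.9 kcal/mol for the propyl member.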